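Look at what sits on the reacting atoms, and read it straight off the drawing: `COC(=O)[c:8]1[n:2][n:11][cH:9][n:4][n:10]1.C1CC1[C:7]#[CH:5]>>COC(=O)[C@:8]12[N:2]=[N:11][C@H:9]([N:4]=[N:10]1)[C:7](C1CC1)=[CH:5]2`. As drawn, from left to right, this step is a Diels-Alder reaction of an azine with an alkyne. The azine is a six-membered ring of four nitrogen atoms and two carbon atoms, and its two carbons, C8 and C9, stand opposite each other across the ring. What does each one carry? C8 bears the methyl ester group, joined through the ester carbon, and C9 bears a hydrogen atom. Each has two ring nitrogens as neighbours: N2 and N10 at C8, N11 and N4 at C9. Now the alkyne. C7 carries a cyclopropyl group, a three-membered carbon ring, and C5 is the terminal carbon with its hydrogen atom. Which atoms meet? As drawn, two bonds form: C8-C5 and C9-C7. And the bonds of the azine ring? C8-N2, C8-N10, N4-C9 and N11-C9 each drop to a single bond, while N2-N11 and N10-N4 each rise to a double bond. In the alkyne, the triple bond C5-C7 drops to a double bond. What you get is a bicyclic product with C8 and C9 as its bridgeheads, joined by three bridges of two atoms each. C8 now bears the ester group, N2, N10 and C5; C9 bears its hydrogen atom, N11, N4 and C7. The geometries come from B3LYP-D3(BJ)/def2-SVP; the barriers, electronic energies in the gas phase, count from the separated molecules. This step's barrier is 9.2 kcal/mol at B3LYP-D3(BJ)/def2-SVP and 12.0 kcal/mol at B3LYP-D3(BJ)/def2-TZVP: it moves by +2.8 kcal/mol. Its class, 182 steps computed alike, has a median of +3.0 kcal/mol for that change, with eight of ten from +2.5 kcal/mol to +4.0 kcal/mol: this step lies inside that span. The barrier at B3LYP-D3(BJ)/def2-TZVP of a next step computed alike is estimated by its barrier at B3LYP-D3(BJ)/def2-SVP with the class's median added, give or take 1.0 kcal/mol: for eight of ten or more of the counted steps the allowance was enough. The bare distance between this step's two barriers is 2.8 kcal/mol; the median puts the sum at 12.2 kcal/mol, a distance of 0.2 kcal/mol: within the allowance. This step is itself among the 182 steps counted.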